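Question: for the step `C[C:3](C)([C:7]#[N:1])[CH2:2][CH3:5]>>[CH2:5]=[CH2:2].C[C:3](C)=[C:7]=[NH:1]`, which bonds change, how does the saddle point look, and how high is the barrier?

In the reactant `[CH3:5][CH2:2][C:3](C)(C)[C:7]#[N:1]`, C3 is a quaternary carbon. It bears two methyl groups, the cyano group made of C7 and N1, and an ethyl group made of C2 and C5. H5 sits on the terminal carbon C5. The products are `[CH2:5]=[CH2:2]` and `C[C:3](C)=[C:7]=[NH:1]`. Between the two drawings N1-H5 forms, C5-H5 breaks and C2-C3 breaks. C5-C2 rises to a double bond, C3-C7 rises to a double bond, and the triple bond C7-N1 drops to a double bond. The reacting atoms N1, C7, C3, C2, C5 and H5 make up a ring of six atoms at the transition state.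

The forecaster reasoned that the linear cyano group would have to bend strongly to bring its nitrogen near the hydrogen. It reasoned that this awkward geometry and a nitrile's poor ability to accept the hydrogen should push the barrier up. The forecaster thought that the two methyl groups would help the new double bond and weaken the quaternary bond somewhat. The forecaster expected the bond from the quaternary carbon to the ethyl group to be heavily stretched, so that the nitrogen could swing toward the hydrogen. For the new bond to nitrogen the forecaster expected a rather long distance on account of the awkward angle. From these two lengths the forecaster concluded that the carbon-carbon cleavage would be further along than the formation of the bond to nitrogen.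

The data set of Grambow, Pattanaik and Green reports no path followed down from this saddle point; it checked that the motion of the imaginary mode fits the bonds that change. The saddle point and the energies at B97-D3/def2-mSVP are the set's: electronic energies in the gas phase, each side as the set optimised it, the molecules of a side together as one complex. Ours, at B3LYP-D3(BJ)/def2-SVP on the set's geometries, are the bond orders (Wiberg, IAO basis), the IAO charges and any energy named at that level.

The optimised saddle point shows 1.24 Å for N1-H5 and 1.46 Å for C5-H5 and 2.46 Å for C2-C3 at the transition state. For scale, the reactant has a C5-H5 distance of 1.10 Å in the reactant and a C2-C3 distance of 1.56 Å. On the bond to nitrogen, the blind forecast of 1.35 Å for N1-H5 at the transition state was 0.11 Å too long, which counts as a hit. The forecast of 2.30 Å for C2-C3 was 0.16 Å too short. In bond orders the ring has N1-H5 with a bond order of 0.52, C5-H5 with a bond order of 0.35 and C2-C3 with a bond order of 0.28. On how far each has come: N1-H5 stands at 60% of its change in bond order, and C2-C3 stands at 71% of its change in bond order. Concerning these two bonds, the blind forecast that C2-C3 would be further along than N1-H5 at the transition state has the numbers leaning in its favour: they put C2-C3 ahead, though not by enough on every measure for a firm call. As a whole, the three forming and breaking bonds have made 65% of their change in bond order on average at the transition state, and the saddle point is late.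

Now the energies. The calculation finds a barrier above the reactant that comes to 57.8 kcal/mol. As for the height, the blind forecast of 80.0 kcal/mol for the barrier was 22.2 kcal/mol too high. The two sides differ by a 45.2 kcal/mol reaction energy. For the way back there remains a 12.6 kcal/mol reverse barrier above the products' complex.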